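The question is which bonds change in the step `C[N+:5]([B-:4](F)(F)[CH2:1][C:2](C(F)(F)F)=[CH2:9])=[CH2:7]>>C[N:5]([B:4](F)F)[CH2:7][CH2:9][C:2](C(F)(F)F)=[CH2:1]`, what its transition state looks like and how high its barrier stands.

B4 carries two fluorines and is bonded to N5 and to the methylene carbon C1. N5 carries a methyl group, is doubly bonded to the methylene carbon C7 and bears the formal positive charge, while B4 bears the formal negative one. C1 is joined to C2, which carries the trifluoromethyl group and is doubly bonded to the methylene end C9. Comparing the two sides, C9-C7 forms and C1-B4 breaks. C2-C1 rises to a double bond, while C9-C2 and N5-C7 each drop to a single bond. The reacting atoms C1, C2, C9, C7, N5 and B4 form a ring of six. The step drawn here, read from left to right, is a transfer of the allyl group from boron to the imine carbon within the adduct of an allylborane with an imine, over a ring of six, giving an aminoborane.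

How long are the two reacting bonds at the saddle point, and how far has each come? Where between reactant and product does that point lie? The optimised saddle point has a boat shape, with lengths of 2.17 Å for C9-C7 and 1.95 Å for C1-B4 at the transition state. For comparison, the ends of the path have C1-B4 at 1.63 Å at the reactant end of the path and C9-C7 at 1.54 Å at the product end of the path. By bond order is meant the Wiberg bond order in the IAO basis, by charge the IAO charge, at B3LYP-D3(BJ)/def2-SVP. The saddle point has C9-C7 with a bond order of 0.40 at the transition state and C1-B4 with a bond order of 0.49. Around the ring stand C2-C1 with a bond order of 1.35 and C9-C2 with a bond order of 1.46, beside N5-C7 with a bond order of 1.43 and B4-N5 with a bond order of 0.90. In the calculation, C9-C7 has made 40% of its change in bond order, and C1-B4 has made 43% of its change in bond order. C1-B4 and C9-C7 are about equally far along at the transition state. On average the two forming and breaking bonds stand at 42% of their change in bond order at the transition state, and this is a central transition state. The path has a single stage.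

Does the charge on C7, the carbon taking the new bond, change on the way to the saddle point? The two structures carry C7 with a charge of -0.05 e at the reactant end of the path and C7 with a charge of -0.10 e at the transition state.

How high is the barrier, and where does the step end? Energies are given in electronic energy at ωB97M-V/def2-TZVP//B3LYP-D3(BJ)/def2-SVP in the gas phase and a barrier is counted from the minimum at the reactant end of the path, unless something else is named. The calculation arrives at a 21.2 kcal/mol barrier at ωB97M-V/def2-TZVP//B3LYP-D3(BJ)/def2-SVP in the gas phase, in electronic energy, above the minimum at the reactant end of the path. The path to `C=C(CCN(C)B(F)F)C(F)(F)F` closes with a reaction energy of -21.5 kcal/mol at ωB97M-V/def2-TZVP//B3LYP-D3(BJ)/def2-SVP in the gas phase, in electronic energy, between the minima at the two ends of the path.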